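The bonds that have to be made and broken can be read from the atom labels of the reaction as drawn: `CC[CH2:3][C@@H:7](C=O)[O:1][C:5](SC)=[S:9]>>CC/[CH:3]=[CH:7]\C=O.CS[C:5](=[O:1])[SH:9]`. As drawn, from left to right, this step is a Chugaev elimination. On the product side S9 carries the former H3 in the new bond H3-S9, while H3-C3 and C7-O1 are gone: H3 passes from C3 to S9, and O1 leaves C7 and stays on C5. The reactant is a five-carbon aldehyde in which C7, the carbon bonded to the formyl group, carries O1 of a dithiocarbonate ester. O1 is bonded to C5, which bears the thione sulfur S9 and a methylthio group. C7 also bears one hydrogen and is a stereocentre as drawn. Its neighbour C3 is a methylene carbon, with H3, another hydrogen and the ethyl group. One product is an unsaturated five-carbon aldehyde, in which C3-C7 rises to a double bond, with the ethyl and formyl groups on the same side of it; C7 is no stereocentre there. The other product is a dithiocarbonate with a thiol group at S9 and a methylthio group, in which O1-C5 rises to a double bond and C5-S9 drops to a single bond. Each reaction energy is taken between the separate, relaxed molecules of the two sides; both levels are run on one set of geometries, from B3LYP-D3(BJ)/def2-SVP; the energies are electronic, in the gas phase. The reaction energy of this step is 10.7 kcal/mol at B3LYP-D3(BJ)/def2-SVP, 9.9 kcal/mol at ωB97M-V/def2-TZVP; the shift is -0.8 kcal/mol. In this class, with 148 steps counted, shifts run from -3.2 kcal/mol to -0.7 kcal/mol in eight cases of ten, with a median of -2.2 kcal/mol; this step, one of those counted, lies inside that span. As to a further step of the class, the class's rule gives that step's reaction energy at ωB97M-V/def2-TZVP as the one at B3LYP-D3(BJ)/def2-SVP less 2.2 kcal/mol, usually to within 1.5 kcal/mol, that span's farthest reach from its median; such a margin covers the move from one level to the other and says nothing of the error left at the second. Applied to this step, the rule turns 10.7 kcal/mol into 8.5 kcal/mol (less 2.2 kcal/mol); the value computed at ωB97M-V/def2-TZVP is 9.9 kcal/mol; the two values lie 1.4 kcal/mol apart, inside the margin.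

How often such an estimate holds was counted on some computed cases of the class; for further cases it may hold less often.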